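`[H]/N=[CH:9]/[CH3:7].CN(N)[N:6]=[CH2:5]`

The bonds C5-H7 and N6-H9 have to form and C7-H7 and C9-H9 have to break in `[H]/N=[CH:9]/[CH3:7].CN(N)[N:6]=[CH2:5]>>N=[C:9]=[CH2:7].CN(N)[NH:6][CH3:5]`: what barrier does the calculation give for this step at each of two levels of theory, and what does that say of a next step of its class? This step is classed by the bonds that change in it: a carbon-hydrogen bond forms, a hydrogen-nitrogen bond forms, two carbon-hydrogen bonds break, a carbon-carbon single bond becomes a double bond and a carbon-nitrogen double bond becomes a single bond; the other members are steps that start from two molecules, taken from a public data set and computed anew, that share this pattern. Membership goes by the changing bonds and by which of them share an atom, not by what else the molecules bear; the largest member has 9 non-hydrogen atoms.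

The imine `[H]/N=[CH:9]/[CH3:7]` carries H9 on C9, which is double-bonded to a nitrogen bearing one hydrogen and joined to the methyl carbon C7, one of whose three hydrogens is H7. Its partner `[CH2:5]=[N:6]N(C)N` is a chain of three nitrogens: the end atom N6 is double-bonded to the methylene carbon C5, the middle nitrogen bears a methyl group, and the other end is an amino group. The two hydrogens that change molecule stand on neighbouring carbons of the imine, and the two atoms that take them up are the ends of one double bond. C5, H7, C7, C9, H9 and N6 make up the ring of six reacting atoms at the saddle point. C7-C9 rises to a double bond and C5-N6 drops to a single bond. In the product `[CH2:7]=[C:9]=N`, C9 bears double bonds to C7 and to its nitrogen; in the product `[CH3:5][NH:6]N(C)N`, C5 is a methyl carbon and N6 bears the former H9.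

On geometries from B3LYP-D3(BJ)/def2-SVP throughout: electronic energies in the gas phase, with barriers from the separated molecules. At B3LYP-D3(BJ)/def2-SVP this step's barrier is 56.5 kcal/mol, at ωB97M-V/def2-TZVP 66.4 kcal/mol: a move by +9.9 kcal/mol. In its class, 54 steps computed alike, the same change comes to +9.5 kcal/mol in the median and to between +8.4 kcal/mol and +11.5 kcal/mol in eight of ten: this step lies inside that span. Take the barrier at B3LYP-D3(BJ)/def2-SVP of a next step computed alike and add the median of its class; the barrier at ωB97M-V/def2-TZVP should lie within 2.0 kcal/mol of that: eight of ten or more of the counted steps lay inside. Taken as it is, this step's barrier at B3LYP-D3(BJ)/def2-SVP misses the one at ωB97M-V/def2-TZVP by 9.9 kcal/mol; the sum with the median, 66.0 kcal/mol, is 0.4 kcal/mol off, within the allowance. This step belongs to the 54 steps counted.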